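`O=[c:8]1[o:5][c:3](-c2ccccc2)[n:9][n:6]1-c1cc(F)cc(F)c1`

Bonds to track, C3-O5 and N6-C8, in the drawing: `O=[c:8]1[o:5][c:3](-c2ccccc2)[n:9][n:6]1-c1cc(F)cc(F)c1>>O=[C:8]=[O:5].Fc1cc(F)cc([N-:6][N+:9]#[C:3]c2ccccc2)c1`. As drawn, from left to right, this step is a loss of carbon dioxide from a 1,3,4-oxadiazol-2(3H)-one to a nitrile imine. Both C3-O5 and N6-C8 break in this one step, and no new bond forms between atoms that were apart. The reactant is a five-membered ring of C8, O5, C3, N9 and N6. C8 is the carbonyl carbon: it carries an exocyclic oxygen and stands between O5 and N6 in the ring. C3 stands between O5 and N9 and carries an unsubstituted phenyl group. N6 carries a phenyl ring with fluorine at both meta positions. Breaking the two bonds opens the ring and releases C8, O5 and the exocyclic oxygen as carbon dioxide. C8-O5 rises to a double bond there, and C8 holds the exocyclic oxygen by a double bond as well. The other product is an open chain: the difluorophenyl group on N6, then N9, then C3 with its phenyl group. N6 carries a formal negative charge and N9 a formal positive charge, and the chain as a whole is neutral. C3-N9, drawn as a double bond in the ring, is drawn as a triple bond in the chain. C3 has two neighbours left, N9 and the phenyl carbon, and N6 has two as well, N9 and the aryl carbon. Barriers are told in electronic energy, at B3LYP-D3(BJ)/def2-SVP; barriers are heights above the reactant at its lowest located minimum; the geometries are those optimised in the gas phase, and a solvent model enters by single-point energies on them. This step has a barrier of 53.0 kcal/mol in the gas phase and one of 50.4 kcal/mol in a conductor-like polarizable continuum model of acetonitrile, and the shift is -2.6 kcal/mol. Across the 111 steps counted in this class, the shift of the barrier has -4.0 kcal/mol as its median and -5.4 kcal/mol to -2.7 kcal/mol as the span of eight in ten; this step is one of the counted; it lies above that span. Where a further step of this class comes in, to get the barrier in the conductor-like model of acetonitrile, take 4.0 kcal/mol off the one in the gas phase; the margin on that is 1.4 kcal/mol, the farthest that the span runs from its median; the margin is on the shift alone, not on how true the continuum model is. For the step at hand, 53.0 kcal/mol less 4.0 kcal/mol gives 49.0 kcal/mol, beside 50.4 kcal/mol computed in the conductor-like model of acetonitrile, a distance of 1.4 kcal/mol, inside the margin; had nothing been taken off, 2.6 kcal/mol would lie between the two; the margin goes by the span's longer side, so a step past the end that lies nearer the median may still be inside it.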